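Student: Looking at `COC(=O)[C:7]#[N+:8][N-:3]C.C[C:5]#[C:2]c1cccnc1>>COC(=O)[c:7]1[n:8][n:3](C)[c:5](C)[c:2]1-c1cccnc1`, how do these two molecules turn into one ring, and what does it cost to get there?

Tutor: Let us start with the bonds that have to be made. Two new bonds form, C7-C2 and N3-C5, and no bond breaks outright. Now read the atoms off the drawing. In `COC(=O)[C:7]#[N+:8][N-:3]C`, C7 carries the ester group and is joined by a triple bond to N8, which bears the formal positive charge. N8 is joined to N3, which bears the formal negative charge and a methyl group. In `C[C:5]#[C:2]c1cccnc1`, a triple bond joins C5, which carries a methyl group, to C2, which carries the pyridine ring. In `COC(=O)[c:7]1[n:8][n:3](C)[c:5](C)[c:2]1-c1cccnc1`, the atoms C7, N8, N3, C5 and C2 stand in a single ring of five atoms, and each substituent stays on its atom. The triple bonds C7-N8 and C2-C5 of the partners stand as ring bonds in the drawing of the product, with N8-N3 in the ring beside them. The drawn ring keeps N8 between C7 and N3, and C2 and C5 stay bonded to each other. So C7 has to meet C2, and N3 has to meet C5.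

As drawn, from left to right, this step is a 1,3-dipolar cycloaddition of a nitrile imine to an alkyne.

Along the path we can watch the distances C7-C2 and N3-C5 and the energy. A word on the numbers to come: unless something else is named, an energy here is an electronic energy at B3LYP-D3(BJ)/def2-SVP in the gas phase, and a barrier is counted from the complex of the two partners. By bond order is meant the Wiberg bond order in the IAO basis. The path has a single stage.

Take the pairs C7 and C2, N3 and C5: at 3% of the stretch of the path in which the bonds change the electronic energy at B3LYP-D3(BJ)/def2-SVP in the gas phase is 10.6 kcal/mol above the complex of the two partners, with C7-C2 at 2.57 Å (bond order 0.08), N3-C5 at 2.57 Å (0.08).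

Where does the transition state lie? The transition state lies at 23% of the stretch of the path in which the bonds change. How high is the barrier? The calculation has a barrier in electronic energy above the complex of the two partners at B3LYP-D3(BJ)/def2-SVP in the gas phase that comes to 13.5 kcal/mol. Beside it stands a barrier in electronic energy above the complex of the two partners at ωB97M-V/def2-TZVP//B3LYP-D3(BJ)/def2-SVP in the gas phase that comes to 15.3 kcal/mol. How far have the bond changes come at that point? Judged by how far the bond changes have come at the transition state, 17% on average (under 40% early, over 60% late), the transition state is early; the per cent of the stretch says where it lies on the way, which is another measure.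

Look once again at C7-C2 and N3-C5: at 74% of the stretch of the path in which the bonds change the electronic energy at B3LYP-D3(BJ)/def2-SVP in the gas phase is 34.2 kcal/mol below the complex of the two partners, with C7-C2 at 1.64 Å (bond order 0.99), N3-C5 at 1.82 Å (0.85). At 74% of that stretch the path is not yet at its end: the energy there lies 65.8 kcal/mol above the minimum at the product end of the path. The step as a whole has a reaction energy of -100.0 kcal/mol in electronic energy between the minima at the two ends of the path at B3LYP-D3(BJ)/def2-SVP in the gas phase.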